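`COC(=O)[c:9]1[n:7][n:5][n:3](-c2cccc(Cl)c2)[n:2]1`

A methyl ester group sits on the ring carbon C9, and a meta-chlorophenyl group sits on the ring nitrogen N3: those are the two substituents a synthetic chemist picks out of this drawing. N2, N5 and N7 carry no substituent at all. The ring itself is a tetrazole: five atoms, one carbon and four nitrogens. The step as drawn is `COC(=O)[c:9]1[n:7][n:5][n:3](-c2cccc(Cl)c2)[n:2]1>>COC(=O)[C:9]#[N+:2][N-:3]c1cccc(Cl)c1.[N:7]#[N:5]`. The step drawn here, read from left to right, is a loss of dinitrogen from a 2,5-disubstituted tetrazole to a nitrile imine.

Walk round the ring with the labels. C9 is bonded to N7 on one side and to N2 on the other. N7 is bonded to N5, N5 to N3, and N3 to N2, which closes the ring. Two ring bonds break in this step: C9-N7 and N3-N5. Cut those two and the ring opens into two pieces, so one molecule goes in and two come out.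

One piece is the pair N5 and N7, which leaves as dinitrogen, `[N:7]#[N:5]`. N5-N7 is drawn there as a triple bond. The other piece is the chain of C9, N2 and N3, `COC(=O)[C:9]#[N+:2][N-:3]c1cccc(Cl)c1`. In that product C9-N2 is drawn as a triple bond, N2 carries a formal positive charge, and N3 carries a formal negative charge.

Now look at the substituents again. The methyl ester group is still on C9, which now has N2 as its one nitrogen neighbour. The meta-chlorophenyl group is still on N3, which now has N2 as its one nitrogen neighbour as well. As drawn, the bonds to these two groups stay in place on both sides of the arrow, and all the bond changes lie among the ring atoms.

That leaves a practical question about C9-N7 and N3-N5. Where on the path from tetrazole to products does the saddle point lie, and how does this step stand among others of its class?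

At B3LYP-D3(BJ)/def2-SVP in the gas phase: electronic energies, counted from the minimum at the reactant end of the path; a bond's progress is the share made of its change in Wiberg bond order between the path's two ends. This step's barrier is 34.9 kcal/mol and its reaction energy +14.0 kcal/mol. At the saddle point C9-N7 measures 1.79 Å (bond order 0.49) and N3-N5 measures 2.37 Å (bond order 0.20). There the two breaking bonds have come 73% of their way on the mean; in its class, 328 steps computed alike, the median is 68% and eight of ten lie between 67% and 71%: this step lies over the upper end of that span. These steps split at their median reaction energy, +20.2 kcal/mol: the less uphill half has its saddle points at a median of 68%, the other half at 68%: within a point of each other: in this class the two halves do not part; this step is of the less uphill half. Three classes, computed alike and ordered by their median reaction energies, each with that median and, behind it, the median of how far the bonds have come at its saddle points: 86 steps of the kind a gas-phase insertion of a singlet carbene into the O-H bond of a single alcohol molecule: -65.5 kcal/mol, 48%; 227 steps of the kind a 1,3-dipolar cycloaddition of an azimine to an alkene: -29.2 kcal/mol, 38%; this step's own class, 328 steps: +20.2 kcal/mol, 68%. Eight of ten or more of the steps of this step's class keep within 3 points of its median; allow for as much on a next step of the class.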